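`CC[C:5](c1ccc(OCCc2c[nH]cn2)cc1)=[O:2].[RuH:4]<-1<-2<-3<-4<-56(<-[NH:3](CC[O]6)C)<-[cH]6[c]1(C)[cH]5[cH]2[c]3([cH]46)C(C)C`

A: Our organic partner is an aryl ethyl ketone, with carbonyl carbon C5 and oxygen O2, and its benzene ring carries at the para position an ether chain ending in an imidazole. The ketone has no bond to the metal; it is a separate molecule in the drawing. Here is the step: `CC[C:5](c1ccc(OCCc2c[nH]cn2)cc1)=[O:2].[RuH:4]<-1<-2<-3<-4<-56(<-[NH:3](CC[O]6)C)<-[cH]6[c]1(C)[cH]5[cH]2[c]3([cH]46)C(C)C>>CC[C@@H:5](c1ccc(OCCc2c[nH]cn2)cc1)[OH:2].[Ru:4]1<-2<-3<-4<-5<-6(<-[c]7(C(C)C)[cH]6[cH]5[c]2(C)[cH]3[cH]47)[O]CC[N:3]1C`

B: OrbMol v2 (a neural network potential) produced the energies and coordinates. What sits on the metal?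

A: At the start Ru4 bears cymene and an amino alkoxide. The cymene ring carries its methyl and isopropyl groups at para positions. The other ligand makes a five-membered ring with Ru4 through its oxygen and N3, and N3 also carries a methyl group. Ru4 carries the hydride H4, and N3 carries the proton H3.

B: Which atoms move?

A: By the drawing, C5-H4 and O2-H3 form, and Ru4-H4 and N3-H3 break. What happens here is the reduction of a carbonyl group by a ruthenium hydride and the amine bound beside it. The organic product is a secondary alcohol, with ethyl, aryl, hydrogen and hydroxyl on C5. On the metal side, Ru4 keeps cymene and the chelating ligand, and N3 keeps its methyl group.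

B: Do the partners part at the ends? And do both hydrogens travel in one stage, or does an ion pair come first?

A: At the start and at the end the two molecules form a single complex. No bond lengths are given for the start and the end, as too few were checked. The path runs through to the alcohol, and it is less sure that no ion pair, with the hydride alone moved, lies on the way behind a saddle point of its own.

B: What is the shape at the transition state?

A: At the saddle point C5-H4 is 1.21 Å, and Ru4-H4 is 1.93 Å in the transition state. O2-H3 stands at 1.32 Å at the saddle point, and N3-H3 is 1.18 Å at the saddle point. At the saddle point O2-C5 reads 1.33 Å, and Ru4-N3 is 2.10 Å at the transition state. The angle Ru4-H4-C5 is 152° at the saddle, and at the transition state the angle N3-H3-O2 comes to 171°. The hydride still bridges metal and carbon at the saddle point, nearer to carbon, while the proton is on the move.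

B: Does the calculation reach beyond this step?

A: Only this step of the cycle was computed.

B: And the energies?

A: OrbMol v2 aims to copy ωB97M-V/def2-TZVPD, and a small network trained at that level on similar steps corrected its electronic energies. Zero-point energy is missing from the electronic energies, and a hydrogen moves in this step. Barriers count from the first minimum, in gas-phase electronic energy. The step carries an activation barrier of 18.6 kcal/mol. Only one starting conformer and arrangement of the partners was followed. The step ends 3.0 kcal/mol above its start.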